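`COC(=O)[C:4]1=[CH:2][C@H:3]2[C@@](C)(SC)C[C@@H:1]1[O:5][C:7]2=O`

An ester group sits on C4, which is joined to C1 and double-bonded to C2. C1 carries the ring oxygen O5, C3 carries the carbonyl carbon C7, and next to C3 stands a quaternary carbon with a methyl group and a methylthio group. The carbon ring has six members, and a lactone bridge of two atoms spans it. The step as drawn is `COC(=O)[C:4]1=[CH:2][C@H:3]2[C@@](C)(SC)C[C@@H:1]1[O:5][C:7]2=O>>COC(=O)[C:4]1=[CH:1]C[C@](C)(SC)[CH:3]=[CH:2]1.O=[C:7]=[O:5]`. The step drawn here, read from left to right, is a retro-Diels-Alder loss of carbon dioxide from the bicyclic adduct of a 2-pyrone and an alkene.

The drawing settles which bonds are involved. C1-O5 breaks and C3-C7 breaks. O5-C7 rises to a double bond, C3-C2 rises to a double bond, C4-C1 rises to a double bond, and C2-C4 drops to a single bond.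

How hard should this loss be? The forecaster reasoned that radical or charge character at C1 or C3 would spread into the neighbouring double bond. It expected the ester group on C4 to ease the loss somewhat. The forecaster reasoned that this extrusion would need heating. It inferred a figure for the electronic barrier from that.

Which bond should move first? The forecaster pictured C1-O5 as a polarised bond whose oxygen would carry the electron density as the leaving fragment took on carboxylate-like character. It expected the bond from C3 to the carbonyl carbon C7 to be less willing to lengthen. The forecaster concluded that C1-O5 should change before C3-C7 on a path with a single saddle and no intermediate. The forecaster reasoned that the release of a very stable small molecule would make the step strongly exothermic, which would place the transition state near the middle.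

Now to the path itself. The level is B3LYP-D3(BJ)/def2-SVP in the gas phase and the energies are given in electronic energy, unless something else is named; a barrier is counted from the minimum at the reactant end of the path. The charges are IAO charges and the bond orders are of Wiberg's kind, in the IAO basis. The atoms to watch are C1, O5, C3 and C7. 5% into the stretch of the path in which the bonds change, the electronic energy at B3LYP-D3(BJ)/def2-SVP in the gas phase stands at 9.0 kcal/mol above the minimum at the reactant end of the path; C3-C7 is 1.55 Å long (bond order 0.90), C1-O5 is 1.63 Å long (0.80).

Where does the transition state lie? The transition state comes at 49% of the stretch of the path in which the bonds change. The blind forecast that the transition state would be central holds: judged by how far the bond changes have come at the transition state, 53% on average (under 40% early, over 60% late), the transition state is central; the per cent of the stretch says where it lies on the way, which is another measure.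

How high is that saddle? The climb comes out as a barrier of 35.8 kcal/mol in electronic energy above the minimum at the reactant end of the path at ωB97M-V/def2-TZVP//B3LYP-D3(BJ)/def2-SVP in the gas phase, and beside it stands a barrier of 29.5 kcal/mol in electronic energy above the minimum at the reactant end of the path at B3LYP-D3(BJ)/def2-SVP in the gas phase. The blind forecast of 31.0 kcal/mol for the barrier in electronic energy above the minimum at the reactant end of the path at B3LYP-D3(BJ)/def2-SVP in the gas phase lies 1.5 kcal/mol over the calculated value and counts as a hit.

Do C1-O5 and C3-C7 change together or one after the other? C1-O5 reaches half of its change at 39% of the stretch of the path in which the bonds change, and C3-C7 reaches half of its change at 57% of that stretch. The blind forecast that C1-O5 would change before C3-C7 along the path holds: along the path C1-O5 changes before C3-C7.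

How many stages does the path have? The forecast that the path would run in one stage holds: the path has a single stage.

Look again at C1-O5 and C3-C7. 99% into the stretch of the path in which the bonds change, the electronic energy at B3LYP-D3(BJ)/def2-SVP in the gas phase stands at 7.4 kcal/mol above the minimum at the reactant end of the path; C3-C7 is 2.38 Å long (bond order 0.08), C1-O5 is 2.48 Å long (0.02).

At 99% of that stretch the path is not yet at its end: the energy there lies 18.8 kcal/mol above the minimum at the product end of the path. The calculation gives a -11.4 kcal/mol reaction energy in electronic energy between the minima at the two ends of the path at B3LYP-D3(BJ)/def2-SVP in the gas phase.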